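In `COC(OC)/[CH:8]=[CH:2]/[CH2:5][N:7]=[N+:9]=[N-:4]` a carbon bearing two methoxy groups stands directly on C8, one end of the double bond C2-C8, and the azide group stands on the methylene carbon C5 through N7, with N9 as its central nitrogen and N4 as its terminal one. The other side of the step is `COC(OC)[C@H:8]([CH:2]=[CH2:5])[N:4]=[N+:9]=[N-:7]`, in which the azide group stands on C8 through N4, and C2 and C5 form a vinyl group on C8. The step drawn here, read from left to right, is a [3,3]-sigmatropic shift of an allylic azide (Winstein rearrangement). On the product side N4-C8 is a new bond, and N7-C5 is lost. C5-C2 rises to a double bond, and C2-C8 drops to a single bond. The formal negative charge of the azide group is drawn on N4 in the reactant and on N7 in the product. C5 is a terminal alkene carbon in the product. C8 is an alkene carbon in the reactant and a stereocentre in the product, drawn with one defined configuration. The double bond of the reactant is drawn trans. For both reaction energies the reactant side's energy is taken off the product side's: a difference between the reactant and the product, each at its lowest located minimum; throughout this class one molecule becomes another; everything here is at B3LYP-D3(BJ)/def2-SVP in the gas phase, the geometries and harmonic frequencies too. The correction of this step is -0.4 kcal/mol: its reaction energy is 1.1 kcal/mol in electronic energy and 0.7 kcal/mol with zero-point energy. Every vibration keeps some energy even at absolute zero, its zero-point energy; as many molecules leave as entered, and what changes is how stiff the vibrations are. Over all 14,077 computed steps in which one molecule becomes another, whatever their class, none larger than 26 non-hydrogen atoms, the corrections have their median at 0.0 kcal/mol; -0.9 kcal/mol to +1.8 kcal/mol holds four in five; so a step of no known class is estimated by its electronic reaction energy unchanged, with 1.8 kcal/mol as the margin. Set apart as this class, 108 counted steps show a median correction of -0.5 kcal/mol, with -0.9 kcal/mol to -0.3 kcal/mol for four in five; this step lies inside that range. The class's rule gives a further step's reaction energy with zero-point energy as its electronic reaction energy less 0.5 kcal/mol, give or take 0.4 kcal/mol, as far as that range reaches from the median; it is the correction's spread that the margin measures: how accurate the reaction energy is at this level is another matter. Here the rule by the count of molecules leaves 1.1 kcal/mol as it stands, and the calculation gives 0.7 kcal/mol: a gap of 0.4 kcal/mol, inside that rule's margin of 1.8 kcal/mol. By the class's rule the estimate is 1.1 kcal/mol less 0.5 kcal/mol, or 0.6 kcal/mol: a gap of 0.1 kcal/mol to the computed 0.7 kcal/mol, inside that rule's margin of 0.4 kcal/mol; of the two the class's rule lands nearer.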